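At the reactant end of the path, before any bond has started to change, two separate molecules stand at the start of this reaction: `C[C:7]#[N+:3][O-:4].C[C:8](F)=[CH2:2]>>C[C:7]1=[N:3][O:4][C@@:8](C)(F)[CH2:2]1`.

As drawn, from left to right, this step is a 1,3-dipolar cycloaddition of a nitrile oxide to an alkene.

What are the two molecules? The nitrile oxide is `C[C:7]#[N+:3][O-:4]`. In it C7 is joined to N3 by a triple bond, and N3 is joined to O4 by a single bond. N3 carries a formal positive charge and O4 a formal negative charge. The alkene is `[CH2:2]=[C:8](C)F`, and its double bond joins C8 and C2.

What sits on the reacting atoms? C7 bears a methyl group. N3 and O4 bear no substituent. C2 is a methylene end with two hydrogens. C8 bears a methyl group and a fluorine atom, and no hydrogen. Both substituents of the alkene therefore stand on C8, and the two ends of its double bond differ.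

Which atoms become joined? The chain C7, N3, O4 has C7 and O4 as its two ends. C7-C2 forms, and O4-C8 forms. These are the two new bonds. The methylene carbon ends up bonded to the carbon of the nitrile oxide, and the carbon bearing fluorine ends up bonded to its oxygen.

What becomes of the bonds already present? C7-N3, triple as drawn in the nitrile oxide, stands as a double bond in the product. C2-C8 drops to a single bond. N3-O4 is drawn single on both sides, and the formal charges of N3 and O4 are gone from the product. No group leaves, and every atom of the two molecules is found again in one structure.

What stands at the other end of the path? The product is `C[C:7]1=[N:3][O:4][C@@:8](C)(F)[CH2:2]1`, with a five-membered ring of C7, N3, O4, C8 and C2. C7 still bears its methyl group. C2 is a methylene group between C7 and C8. C8 now carries four different substituents: O4, C2, the methyl group and the fluorine atom. It is a stereocentre, drawn in one configuration.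

And between the two ends? At the saddle point the reacting atoms form a ring of five atoms, and C7-C2 and O4-C8 close it in the same step.

Counted from the complex of the two partners, the energies are electronic, at B3LYP-D3(BJ)/def2-SVP in the gas phase; how far a bond has come is measured by the share made of its change in Wiberg bond order from end to end of the path. 17.4 kcal/mol is the barrier, -43.2 kcal/mol the reaction energy. At the saddle point C7-C2 measures 2.21 Å (bond order 0.29) and O4-C8 measures 2.39 Å (bond order 0.18).

The 1,461 steps of its class, computed alike, have a median of 26% for how far the two forming bonds have come at the saddle point, and eight of ten lie between 21% and 31%; here it is 24% on the mean: this step lies inside that span. These steps split at their median reaction energy, -34.6 kcal/mol: the more downhill half has its saddle points at a median of 24%, the other half at 29%: in this class the bonds have come less far at the saddle points of the more downhill steps; this step is of the more downhill half. Its class beside two others computed alike, in the order of their median reaction energies; each gives that median and the median of how far the bonds have come at the saddle points: this step's class, 1,461 steps: -34.6 kcal/mol, 26%; a six-electron ring closure of a dienylketene to a cyclohexa-2,4-dienone, 94 steps: -28.2 kcal/mol, 28%; a loss of dihydrogen from a five-membered ring (a 1,4-elimination across the ring), 128 steps: +10.1 kcal/mol, 47%. On a next step of this step's class allow for 5 points to either side of the class's median: eight of ten or more of its steps lie within that; less far the more downhill that next step is. For steps of this kind the more reliable ωB97M-V/def2-TZVP puts the reaction energy about 10 kcal/mol lower than B3LYP-D3(BJ)/def2-SVP does, which would make it about -53 kcal/mol for this step. At ωB97M-V/def2-TZVP the median reaction energy for this step's class would be about -45 kcal/mol in place of -34.6 kcal/mol.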